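`C/[N:7]=[N+:3](\C)[N-:9]c1ccc(Br)cc1.Br[C:8]#[CH:2]>>C[N:7]1[N:3](C)[N:9](c2ccc(Br)cc2)[CH:2]=[C:8]1Br`

`C/[N:7]=[N+:3](\C)[N-:9]C(=O)C(F)(F)F.Br[C:8]#[CH:2]>>C[N:7]1[N:3](C)[N:9](C(=O)C(F)(F)F)[CH:2]=[C:8]1Br`

Taken from left to right as drawn, the one reaction is a 1,3-dipolar cycloaddition of an azimine to an alkyne and so is the other.

The single change between the two reactions is the group on N9: a 4-bromophenyl group in the 4-bromophenyl member, a trifluoroacetyl group in the trifluoroacetyl member. On the left-hand side of each reaction stand two molecules. One is the azimine, a chain of the three nitrogen atoms N7, N3 and N9, with a methyl group on N7 and another on N3; N3 bears a formal positive charge and N9 a formal negative charge. The other is the alkyne, with a hydrogen on C2 and a bromine on C8. On the right-hand side stands one molecule, a five-membered ring of N7, N3, N9, C2 and C8, free of formal charges. Two bonds form in both members: N7-C8 and N9-C2. The N7-N3 double bond drops to a single bond, and the C8-C2 triple bond drops to a double bond. On both sides the changed group is attached directly to N9, an atom that receives a new bond, and on the right-hand side N9 is a ring atom bonded to C2 and N3. In the trifluoroacetyl member the carbonyl carbon is the atom attached to N9, and the three fluorines stand on the adjacent carbon. In the 4-bromophenyl member a carbon of the benzene ring is the atom attached to N9, and the bromine stands para to it.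

Either member's reaction energy is a difference between the separate, relaxed molecules of the two sides: right-hand side less left-hand side; which member has the lower, that is the more negative, reaction energy is said only for differences above 1.0 kcal/mol; the same structures, those optimised at B3LYP-D3(BJ)/def2-SVP, are used at both levels; what is compared throughout is the electronic reaction energy in the gas phase. The 4-bromophenyl member has a reaction energy of -60.4 kcal/mol at B3LYP-D3(BJ)/def2-SVP, the trifluoroacetyl member one of -69.0 kcal/mol, so that the trifluoroacetyl member lies 8.6 kcal/mol lower. The reaction energies at B3LYP-D3(BJ)/def2-TZVP are -53.1 kcal/mol (the 4-bromophenyl member) and -58.9 kcal/mol (the trifluoroacetyl member): the trifluoroacetyl member is lower in reaction energy by 5.8 kcal/mol. Run the trifluoroacetyl member's reaction forwards and the 4-bromophenyl member's backwards, on paper: the energy of that exchange is the trifluoroacetyl member's reaction energy less the 4-bromophenyl member's. The shifts from B3LYP-D3(BJ)/def2-SVP to B3LYP-D3(BJ)/def2-TZVP are +7.3 kcal/mol (the 4-bromophenyl member) and +10.1 kcal/mol (the trifluoroacetyl member); the difference was -8.6 kcal/mol and becomes -5.8 kcal/mol: a change of 2.8 kcal/mol. From 377 reactions of this class 570 pairs were formed and counted: one reaction energy shifts by 9.5 kcal/mol and a pair's difference by 1.1 kcal/mol (median sizes); in eight pairs out of ten the difference changes by 1.8 kcal/mol at most; 447 pairs can be ranked at B3LYP-D3(BJ)/def2-SVP, and at B3LYP-D3(BJ)/def2-TZVP the ranking is unchanged in 411, reversed in none and lost, as too close, in 36; that count includes this pair. For one more pair from the class, take the difference as it stands at B3LYP-D3(BJ)/def2-SVP and use that value at B3LYP-D3(BJ)/def2-TZVP: eight pairs out of ten stay within 1.8 kcal/mol; the lower member stays the lower in 411 of 447 pairs that can be ranked; for a single reaction energy the median shift is 9.5 kcal/mol, two times the difference's 1.1 kcal/mol or more; what is measured is the change of level, not the error of either level. This pair: a change of 2.8 kcal/mol in the difference, outside the 1.8 kcal/mol that covers eight pairs in ten; at B3LYP-D3(BJ)/def2-SVP as at B3LYP-D3(BJ)/def2-TZVP, the lower reaction energy belongs to the trifluoroacetyl member.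

How often such an estimate holds was counted on some computed cases of the class; for further cases it may hold less often.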